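The forecaster saw the structures and the list of changing bonds, and it saw no number from the calculation. What it had before it was `C[C:2](C)(C)[C:6](N)(N)[NH:5][CH3:3]>>N[C-:6](N)[NH+:5]=[CH2:3].C[CH:2](C)C`.

Which atoms take part? N5 carries the methyl carbon C3, and C3 carries H3. C6 is bonded to N5, to two amino groups and to C2, the central carbon of the tert-butyl group. In this one step C2-H3 forms, and C6-C2 and C3-H3 break. The two fragments are `[CH2:3]=[NH+:5][C-:6](N)N`, with a formal positive charge on N5 and a formal negative charge on C6, and `C[CH:2](C)C`, which holds the former H3 on C2.

What should the transition state look like? The forecaster reasoned that the two amino groups on C6 would push electron density into the carbanionic centre. It judged that the negative charge would be poorly stabilised. It thought that a charge-separated fragment of this kind would lie far above the neutral starting molecule. The forecaster concluded that the step would be strongly endothermic and that the transition state would be late.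

How high should the barrier be? The forecaster argued that a strong carbon-carbon bond and a nonpolar carbon-hydrogen bond would both have to break while charge separated. It judged the height of the barrier from these costs.

Where should H3 stand at the top? The forecaster pictured a forming C2-H3 bond that was already short and a breaking C3-H3 bond that was clearly stretched. It expected H3 to sit nearer to C2 than to C3.

The calculation now takes these questions in turn. Barriers are counted from the minimum at the reactant end of the path; unless something else is named they are given in electronic energy, in the gas phase, at ωB97M-V/def2-TZVP//B3LYP-D3(BJ)/def2-SVP.

What does the whole step cost? The step carries a reaction energy in electronic energy between the minima at the two ends of the path at ωB97M-V/def2-TZVP//B3LYP-D3(BJ)/def2-SVP in the gas phase that comes to 47.5 kcal/mol.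

How high is the climb on the way there? The calculation arrives at a barrier in electronic energy above the minimum at the reactant end of the path at ωB97M-V/def2-TZVP//B3LYP-D3(BJ)/def2-SVP in the gas phase that comes to 77.3 kcal/mol. The blind forecast of 60.0 kcal/mol for the barrier in electronic energy above the minimum at the reactant end of the path at ωB97M-V/def2-TZVP//B3LYP-D3(BJ)/def2-SVP in the gas phase lies 17.3 kcal/mol under the calculated value.

Next comes the hydrogen in transit. The optimised structure has C2-H3 at 1.54 Å at the transition state, set against C2-H3 at 1.10 Å at the product end of the path. The blind forecast of 1.35 Å for C2-H3 at the transition state is 0.19 Å shorter than the calculated value.

On the other side of H3, the computed geometry shows C3-H3 at 1.11 Å at the reactant end of the path and C3-H3 at 1.32 Å at the transition state. The forecast of 1.45 Å for C3-H3 is 0.13 Å longer than the calculated value. The forecast that H3 would sit nearer to C2 than to C3 does not hold: at the transition state it is nearer to C3.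

The carbon-carbon bond remains. Its two computed lengths are C6-C2 at 1.59 Å at the reactant end of the path and C6-C2 at 2.96 Å at the transition state.

Which motions make up the crossing itself? The saddle has a single imaginary frequency of 1059i cm-1. C2-H3 makes up 54% of the stretching of the three forming and breaking bonds in the imaginary mode, and C3-H3 makes up 45% of the stretching of the three forming and breaking bonds in the imaginary mode. C6-C2 makes up 0% of the stretching of the three forming and breaking bonds in the imaginary mode.

How far has each bond come at the top? By bond order is meant the Wiberg bond order in the IAO basis, by charge the IAO charge, at B3LYP-D3(BJ)/def2-SVP. The calculation assigns a bond order of 0.15 for C6-C2 at the transition state, a bond order of 0.37 for C2-H3 and a bond order of 0.57 for C3-H3. Between C6 and N5 stands a bond order of 1.32 for C6-N5.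

Where has the charge gone among the atoms of the transfer? The receiving carbon shows C2 with a charge of 0.04 e at the reactant end of the path and C2 with a charge of -0.21 e at the transition state. The carbon that gives up the hydrogen shows C3 with a charge of -0.27 e at the reactant end of the path and C3 with a charge of -0.38 e at the transition state. The migrating atom shows H3 with a charge of 0.09 e at the reactant end of the path and H3 with a charge of 0.13 e at the transition state.

How do the changes run along the path? The path has a single stage. Along the path C6-C2 changes before C3-H3, and along the path C3-H3 and C2-H3 change together.

What remains is the position of the saddle on the path. C6-C2 stands at 84% of its change in bond order at the transition state. C2-H3 stands at 40% of its change in bond order, and C3-H3 stands at 40% of its change in bond order. The three forming and breaking bonds have made 55% of their change in bond order on average. The blind forecast that the transition state would be late does not hold: this is a central transition state.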